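Notes on this step, for later. Start with the drawing. In `O=c1o[c:7](-c2ccccc2)[cH:8][cH:6][cH:5]1` the six-membered ring holds the ring oxygen, the lactone carbonyl and four more carbons. C7 carries the phenyl group and is bonded to the ring oxygen; C5 sits next to the carbonyl carbon. In `OC[C:3]#[CH:9]` C3 carries the hydroxymethyl group and C9 is the terminal alkyne carbon.

The step as drawn: `O=c1o[c:7](-c2ccccc2)[cH:8][cH:6][cH:5]1.OC[C:3]#[CH:9]>>O=C1O[C@@:7]2(c3ccccc3)[CH:8]=[CH:6][C@@H:5]1[C:3](CO)=[CH:9]2`. As drawn, from left to right, this step is a Diels-Alder reaction of a 2-pyrone with an alkyne. Two bonds form, C5-C3 and C7-C9. In the drawn product C6-C8 is a double bond, C5-C6 and C8-C7 are single bonds, and C3-C9 is a double bond.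

From the structures alone the forecaster reasoned that neither partner would be strongly activated. It expected a barrier above that of an activated pair. The forecaster argued that C7 would be the more encumbered terminus and that C7-C9 would lag. It mistook C5 for the electrophilic terminus, which in this pyrone is C7, and expected C5 to pair with the more nucleophilic C3. C5-C3 should then be the bond that forms ahead of C7-C9. The forecaster reasoned that both partners would be rigid and that the transition state should be central. The forecaster pictured a single stage with no intermediate, on the mistaken premise that a zwitterion or diradical would find no stabilisation here; in fact a charge or radical at C7 would be allylic and benzylic.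

For the numbers, the level is B3LYP-D3(BJ)/def2-SVP in the gas phase and the energies are given in electronic energy, unless something else is named; a barrier is counted from the complex of the two partners. The charges are IAO charges and the bond orders are of Wiberg's kind, in the IAO basis.

Now C5-C3 and C7-C9: at 3% of the stretch of the path in which the bonds change the electronic energy at B3LYP-D3(BJ)/def2-SVP in the gas phase is 13.5 kcal/mol above the complex of the two partners, with C5-C3 at 2.63 Å (bond order 0.05), C7-C9 at 2.57 Å (0.06).

Where does the transition state lie? The transition state comes at 43% of the stretch of the path in which the bonds change. At that spot, look again at C5-C3 and C7-C9: at 43% of the stretch of the path in which the bonds change the electronic energy at B3LYP-D3(BJ)/def2-SVP in the gas phase is 24.6 kcal/mol above the complex of the two partners, with C5-C3 at 2.21 Å (bond order 0.33), C7-C9 at 2.19 Å (0.35). For the position, the blind forecast that the transition state would be central does not hold: the two forming bonds have made 35% of their change in bond order at the transition state, on average: by that measure (under 40% early, over 60% late) it is early; where it lies on the way, in per cent of the stretch, is another measure.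

Next, the height of the saddle point. The calculation gives a barrier of 26.2 kcal/mol in electronic energy above the complex of the two partners at ωB97M-V/def2-TZVP//B3LYP-D3(BJ)/def2-SVP in the gas phase. The path's own level has a barrier of 24.6 kcal/mol in electronic energy above the complex of the two partners at B3LYP-D3(BJ)/def2-SVP in the gas phase. The blind forecast of 27.0 kcal/mol for the barrier in electronic energy above the complex of the two partners at B3LYP-D3(BJ)/def2-SVP in the gas phase lies 2.4 kcal/mol over the calculated value.

Do C5-C3 and C7-C9 change one after the other, or together? The blind forecast that C5-C3 would change before C7-C9 along the path does not hold: along the path C7-C9 and C5-C3 change together. Bond by bond, C7-C9 is half changed at 52% of the stretch of the path in which the bonds change, and C5-C3 is half changed at 54% of that stretch.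

Does the path run in one stage, or in more? The blind forecast that the path would run in one stage holds: along the path the bonds change in one stage.

At 43% of the stretch of the path in which the bonds change the path is not yet at its end: the energy there lies 52.3 kcal/mol above the minimum at the product end of the path. The whole step has a reaction energy of -27.7 kcal/mol in electronic energy between the minima at the two ends of the path at B3LYP-D3(BJ)/def2-SVP in the gas phase.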